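The question asks how far along its path the saddle point of this step lies, and where that places the step among its like. The reaction as drawn is `C=C[C:2]#[N+:1][O-:9].CO[C@H](C)[CH:7]=[O:4]>>C=C[C:2]1=[N:1][O:9][C@H:7]([C@@H](C)OC)[O:4]1`. In `C=C[C:2]#[N+:1][O-:9]` a chain of three atoms reacts: C2 is joined to N1 by a triple bond, N1 carries a formal positive charge, and O9 carries a formal negative charge. C2 bears a vinyl group, so a carbon-carbon double bond stands right next to a reacting atom. N1 and O9 bear no further group. In `CO[C@H](C)[CH:7]=[O:4]` the reacting atoms are those of the aldehyde group: O4 is doubly bonded to C7, and C7 bears one hydrogen and a side chain. The side-chain carbon next to C7 is a stereocentre with a methoxy group, a methyl group and a hydrogen, so the methoxy oxygen stands two bonds from C7.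

The step drawn here, read from left to right, is a 1,3-dipolar cycloaddition of a nitrile oxide to a carbonyl group.

Two bonds form in this step, and each joins one molecule to the other. C2-O4 forms between the nitrile carbon and the aldehyde oxygen. O9-C7 forms between the oxide oxygen and the aldehyde carbon. C2-N1 is drawn triple in the reactant and double in the product, and O4-C7 drops to a single bond. The product `C=C[C:2]1=[N:1][O:9][C@H:7]([C@@H](C)OC)[O:4]1` holds a five-membered ring with two oxygens, one nitrogen and two carbons, and it is drawn with no formal charges. The vinyl group stays on C2. C7 now bears two oxygens, its hydrogen and the side chain, and it is drawn as a new stereocentre beside the one already present. At the saddle point the reacting atoms form a ring of five atoms: C2, N1, O9, C7 and O4. What is left to settle is how far the two forming bonds have come at that point, and how this stands beside the reaction energy, inside the class and from class to class.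

How far a bond has come means the share that it has made of its change in Wiberg bond order between the path's two ends; energies are electronic, at B3LYP-D3(BJ)/def2-SVP, in the gas phase, counted from the complex of the two partners. 14.7 kcal/mol is the barrier, -28.4 kcal/mol the reaction energy. The saddle point in numbers: C2-O4 1.99 Å (bond order 0.30) and O9-C7 2.10 Å (bond order 0.31). There the two forming bonds have come 30% of their way on the mean; in its class, 72 steps computed alike, the median is 30% and eight of ten lie between 27% and 31%: this step lies at that median. Cut in two at their median reaction energy, -27.9 kcal/mol, these steps stand so: the more downhill half has its saddle points at a median of 29%, the other half at 30%: within a point of each other: in this class the two halves do not part; this step is of the more downhill half. Three classes, computed alike and ordered by their median reaction energies, each with that median and, behind it, the median of how far the bonds have come at its saddle points: 238 steps of the kind a hydride shift from boron to carbon in the Lewis adduct of a borane and a carbonyl compound: -37.7 kcal/mol, 9%; this step's own class, 72 steps: -27.9 kcal/mol, 30%; 60 steps of the kind a loss of carbon dioxide from a 4-alkylidene beta-lactone to an allene: -3.3 kcal/mol, 61%. A next step of this step's class has 3 points to allow for around the class's median: eight of ten or more of its steps keep within that. B3LYP-D3(BJ)/def2-SVP puts this step's reaction energy too high: on the same geometries ωB97M-V/def2-TZVP gives -37.4 kcal/mol. At ωB97M-V/def2-TZVP the median reaction energy for this step's class would be about -38 kcal/mol in place of -27.9 kcal/mol.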